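How high is the barrier for the loss of dinitrogen from `CCC[C@H]1C[C@H]2N=N[C@]1(C)N=N2`, and how far does that number differ from level to level?

Drawn with labels, the reactant is `CCC[C@H]1C[C@@H:5]2[N:2]=[N:7][C@@:1]1(C)[N:8]=[N:3]2`. C1 carries a methyl group and is bonded to the ring carbon that bears the propyl group. C5 carries a hydrogen and is bonded to a methylene group, which links it to that same propyl-bearing carbon. Three bridges of two atoms each join C1 and C5: N7 and N2, N8 and N3, and those two carbons. As drawn, from left to right, this step is a retro-Diels-Alder loss of dinitrogen from the bicyclic adduct of an azine and an alkene. Two bonds break, C1-N8 and N3-C5, and N3 and N8 leave as `N#N`. C1-N7 and C5-N2 each rise to a double bond, and N2-N7 drops to a single bond. What stays behind is the six-membered ring of `CCC[C@H]1C[CH:5]=[N:2][N:7]=[C:1]1C`, with the methyl group still on C1.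

Two questions are open. How high is the saddle point of this step, level by level? And what does the whole step come to in energy, from the reactant to the separate products?

The saddle point and the minima on both sides were optimised at B3LYP-D3(BJ)/def2-SVP. Every other level here is a single point on those structures. What follows is electronic energy at B3LYP-D3(BJ)/def2-SVP in the gas phase wherever nothing else is named, with each barrier counted from the reactant at its lowest located minimum.

The shifts come before the barriers, and the basis set comes first. Going from B3LYP-D3(BJ)/def2-SVP to B3LYP-D3(BJ)/def2-TZVP//B3LYP-D3(BJ)/def2-SVP, in electronic energy in the gas phase, lowers the barrier, counted from the reactant at its lowest located minimum, by 1.2 kcal/mol. Two other functionals are next, each with a basis set of its own. For the first of them, going from B3LYP-D3(BJ)/def2-SVP to M06-2X/6-31G(d)//B3LYP-D3(BJ)/def2-SVP, in electronic energy in the gas phase, raises the barrier, counted from the reactant at its lowest located minimum, by 2.6 kcal/mol. For the second, going from B3LYP-D3(BJ)/def2-SVP to ωB97X-D/6-311+G(d,p)//B3LYP-D3(BJ)/def2-SVP, in electronic energy in the gas phase, raises the barrier, counted from the reactant at its lowest located minimum, by 3.6 kcal/mol.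

Now to the barriers themselves, in the same order of levels. Keeping the structures of the saddle point and of the minima on both sides as B3LYP-D3(BJ)/def2-SVP gave them, the barrier in electronic energy above the reactant at its lowest located minimum in the gas phase is 10.0 kcal/mol at B3LYP-D3(BJ)/def2-SVP, 8.9 kcal/mol at B3LYP-D3(BJ)/def2-TZVP, 12.6 kcal/mol at M06-2X/6-31G(d) and 13.6 kcal/mol at ωB97X-D/6-311+G(d,p).

The second question concerns the two sides of the step, with the ring product and dinitrogen apart from each other. The level of the geometry gives a reaction energy in electronic energy between the separate, relaxed molecules of the two sides at B3LYP-D3(BJ)/def2-SVP in the gas phase that comes to -32.1 kcal/mol. The change of basis set brings a reaction energy in electronic energy between the separate, relaxed molecules of the two sides at B3LYP-D3(BJ)/def2-TZVP//B3LYP-D3(BJ)/def2-SVP in the gas phase that comes to -37.3 kcal/mol. The first of the other functionals gives a reaction energy in electronic energy between the separate, relaxed molecules of the two sides at M06-2X/6-31G(d)//B3LYP-D3(BJ)/def2-SVP in the gas phase that comes to -31.5 kcal/mol. The second arrives at a reaction energy in electronic energy between the separate, relaxed molecules of the two sides at ωB97X-D/6-311+G(d,p)//B3LYP-D3(BJ)/def2-SVP in the gas phase that comes to -33.9 kcal/mol.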